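The forecaster saw the drawn structures, the bonds that change, the level and the medium, and it saw no number of the calculation. The reaction as drawn is `C=[CH:3][C:5](O)(N(C)N)[OH:2]>>C=[CH2:3].CN(N)[C:5](O)=[O:2]`. In the reactant `C=[CH:3][C:5](O)([OH:2])N(C)N`, C5 bears four groups: the hydroxyl group O2-H2, a second hydroxyl group, a nitrogen that carries a methyl group and an amino group, and a vinyl group attached through C3. C3 is joined by its double bond to a methylene end. Across the arrow, C3-H2 forms, O2-H2 breaks and C5-C3 breaks, while C5-O2 rises to a double bond. The vinyl fragment takes up H2 and leaves as ethylene, `C=[CH2:3]`. C5 stays with O2, the second hydroxyl group and the nitrogen in `CN(N)[C:5](=[O:2])O`. The atoms C3, C5, O2 and H2 form a ring of four atoms at the transition state.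

The forecaster reasoned that this cyclic geometry forces poor orbital overlap. It reasoned that the hydrogen could not travel on a nearly linear path. The forecaster judged such a four-centre step intrinsically costly. Several features of the substrate were expected to lower that cost somewhat. The heteroatoms gathered on C5 should weaken its bond to carbon. The forecaster argued that conjugation of the nitrogen lone pair with the new carbonyl should stabilise the product. The second hydroxyl group was expected to delocalise positive character developing at C5. Ethylene was expected to be a stable leaving fragment, and C3 was expected to be a good hydrogen acceptor. The forecaster reasoned that a clearly exothermic step would pull the transition state toward the reactant side, and it judged that the cost of the ring would keep it near the middle of the path. From this balance the forecaster inferred a value for the barrier, and it inferred lengths for the partly formed C3-H2 and the stretched C5-C3. The forecaster concluded that these lengths would describe a central transition state.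

Now to the calculation. Unless something else is named, an energy here is an electronic energy at M06-2X/def2-TZVP on geometries from B3LYP-D3(BJ)/def2-SVP in the gas phase, and a barrier is counted from the minimum at the reactant end of the path. The path has a single stage. The calculation gives a barrier in electronic energy above the minimum at the reactant end of the path at M06-2X/def2-TZVP//B3LYP-D3(BJ)/def2-SVP in the gas phase that comes to 64.0 kcal/mol. The blind forecast of 49.0 kcal/mol for the barrier in electronic energy above the minimum at the reactant end of the path at M06-2X/def2-TZVP//B3LYP-D3(BJ)/def2-SVP in the gas phase lies 15.0 kcal/mol under the calculated value.

The geometry of the ring comes next, beginning with the bond that forms. Ethylene leaves with a C3-H2 distance of 1.09 Å at the product end of the path. The optimised saddle point has a C3-H2 distance of 1.67 Å at the transition state. The forecast of 1.48 Å for C3-H2 is 0.19 Å shorter than the calculated value.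

The carbon-carbon bond starts from a C5-C3 distance of 1.51 Å at the reactant end of the path. At the saddle point, the computed structure has a C5-C3 distance of 2.32 Å at the transition state. On this distance, the forecast of 2.05 Å for C5-C3 is 0.27 Å shorter than the calculated value.

H2 starts on O2 with an O2-H2 distance of 0.97 Å at the reactant end of the path, and the saddle point has an O2-H2 distance of 1.08 Å at the transition state.

Next come the bonds and atoms in electronic terms: by bond order is meant the Wiberg bond order in the IAO basis, by charge the IAO charge, at B3LYP-D3(BJ)/def2-SVP. The ring shows a C3-H2 bond order of 0.26 at the transition state and a C5-O2 bond order of 1.12. The bond order of O2-H2 at the transition state, 0.53, is larger than that of C5-C3, 0.23. C3 carries a charge of -0.18 e on C3 at the reactant end of the path, and the saddle point brings a charge of -0.51 e on C3 at the transition state. O2 carries a charge of -0.54 e on O2 at the reactant end of the path, and the saddle point brings a charge of -0.56 e on O2 at the transition state. H2 carries a charge of 0.35 e on H2 at the reactant end of the path, and the saddle point brings a charge of 0.32 e on H2 at the transition state.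

How far has each bond come? C5-C3 stands at 77% of its change in bond order, while C3-H2 stands at 27% of its change in bond order. Meanwhile, O2-H2 stands at 38% of its change in bond order. Along the path O2-H2 and C3-H2 change together. C5-C3 is further along than C3-H2 at the transition state, and at the transition state, C5-C3 is further along than O2-H2. On average the three forming and breaking bonds stand at 47% of their change in bond order at the transition state, with a synchronicity of 0.69 at the transition state. As for where the saddle point stands on the path, the blind forecast that the transition state would be central holds: the saddle point is central.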